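`O=[C:1]1[CH2:9][CH:4]=[CH:7][C@@H:6](C(F)(F)F)[O:3]1>>O=[C:1]=[O:3].FC(F)(F)/[CH:6]=[CH:7]\[CH:4]=[CH2:9]`

`O=[C:1]1[CH2:9][CH:4]=[CH:7][C@H:6](c2ccc(C(F)(F)F)cc2)[O:3]1>>O=[C:1]=[O:3].FC(F)(F)c1ccc(/[CH:6]=[CH:7]\[CH:4]=[CH2:9])cc1`

Read from left to right, both reactions drawn here are of one class: each is a retro-hetero-Diels-Alder loss of carbon dioxide from a 3,6-dihydro-2-pyranone to a diene.

Both reactions start from a six-membered lactone ring and give off one small molecule from it. In the trifluoromethyl member and the 4-(trifluoromethyl)phenyl member alike, the ring runs C1, C9, C4, C7, C6, O3 and back to C1. C1 is the carbonyl carbon of the ester and C9 is a methylene. C4 and C7 share the ring's one carbon-carbon double bond, and C6 carries a hydrogen and the varied group and is bonded to the ring oxygen O3.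

Two bonds break, C9-C1 and C6-O3, and no two atoms that start apart end up bonded. C9-C4 rises to a double bond. C7-C6 rises to a double bond. O3-C1 rises to a double bond. C4-C7 drops to a single bond.

The one change between the members is the group on C6, an atom that loses a bond in the reaction. In the trifluoromethyl member, the carbon of the trifluoromethyl group is bonded straight to C6. In the 4-(trifluoromethyl)phenyl member, a benzene ring is bonded to C6 through one ring carbon, and the trifluoromethyl group stands para to that link.

The products are carbon dioxide, made of C1, O3 and the carbonyl oxygen, and a diene with a terminal methylene at C9 and the varied group still on C6.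

Either member's barrier starts from the reactant at its lowest located minimum; each structure is the one optimised at B3LYP-D3(BJ)/def2-SVP, whatever the level of its energy; two barriers that lie 1.0 kcal/mol or less apart count as too close to call; the kind of energy and the medium stay the same throughout: electronic energy, in the gas phase.

The trifluoromethyl member's barrier stands at 49.4 kcal/mol and the 4-(trifluoromethyl)phenyl member's at 38.0 kcal/mol at B3LYP-D3(BJ)/def2-SVP: the two lie 11.4 kcal/mol apart, and the 4-(trifluoromethyl)phenyl member has the lower barrier.

At B3LYP-D3(BJ)/def2-TZVP the calculation gives 47.3 kcal/mol for the trifluoromethyl member and 35.0 kcal/mol for the 4-(trifluoromethyl)phenyl member, a gap of 12.3 kcal/mol with the 4-(trifluoromethyl)phenyl member as the lower.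

The change from B3LYP-D3(BJ)/def2-SVP to B3LYP-D3(BJ)/def2-TZVP moves the trifluoromethyl member's barrier by -2.1 kcal/mol and the 4-(trifluoromethyl)phenyl member's by -3.0 kcal/mol: the gap (the 4-(trifluoromethyl)phenyl member's barrier less the trifluoromethyl member's) goes from -11.4 kcal/mol to -12.3 kcal/mol and so moves by 0.9 kcal/mol.

Among 387 counted pairs that 306 reactions of the class form, the same change of level moves a barrier by 3.0 kcal/mol in the median and a pair's gap by 0.4 kcal/mol, sizes without sign; eight of ten gaps move by 0.8 kcal/mol or less; among the 267 pairs with a called gap at B3LYP-D3(BJ)/def2-SVP the order is the same at B3LYP-D3(BJ)/def2-TZVP for 244, the other way round for none and too close to call for 23; this pair is among those counted.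

As for a further pair of this class, carry the gap over from B3LYP-D3(BJ)/def2-SVP to B3LYP-D3(BJ)/def2-TZVP unchanged and allow 0.8 kcal/mol, which covers eight cases of ten; a single barrier is another matter: its median move, 3.0 kcal/mol, is at least twice the gap's, 0.4 kcal/mol; what is counted is what the change of level does to a pair's gap, not the error of either level.

For this pair the gap's move is 0.9 kcal/mol: beyond the 0.8 kcal/mol that covers eight cases of ten; and the order stands: the lower barrier is the 4-(trifluoromethyl)phenyl member's at B3LYP-D3(BJ)/def2-SVP and at B3LYP-D3(BJ)/def2-TZVP.

How often such an estimate holds was counted on some computed cases of the class; for further cases it may hold less often.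

On the same geometries the more reliable ωB97M-V/def2-TZVP gives barriers of 57.4 kcal/mol for the trifluoromethyl member and 45.9 kcal/mol for the 4-(trifluoromethyl)phenyl member.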